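`C[C:6]#[N+:7][O-:2].COB(OC)[C:1]#[CH:9]>>COB(OC)[c:1]1[c:6](C)[n:7][o:2][cH:9]1`

`C[C:6]#[N+:7][O-:2].CCO[C:1]#[CH:9]>>CCO[c:1]1[c:6](C)[n:7][o:2][cH:9]1`

The two reactions drawn here belong to one class: read from left to right, each is a 1,3-dipolar cycloaddition of a nitrile oxide to an alkyne.

The single change between the two structures is the group on C1: in the dimethoxyboryl member a boron atom bearing two methoxy groups is attached there, and in the ethoxy member an oxygen atom bearing an ethyl group. C1 is one of the two alkyne carbons and gains a bond in the reaction, and the varied group stands directly on that reacting atom. C1 and C9 are joined by a triple bond, and C9 carries a hydrogen. The other reactant in both members is a nitrile oxide: a methyl group on C6, a triple bond from C6 to N7, a positive formal charge on N7, and a negative formal charge on O2, which is bonded to N7. In both members two bonds form, C6-C1 and O2-C9. No bond breaks as drawn: each pair of atoms linked in the reactants stays linked in the product. Each product is an isoxazole, a ring of five atoms. The ring runs O2, N7, C6, C1, C9 and back to O2, with the methyl group on C6, the hydrogen on C9 and the varied group on C1.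

The two barriers have the same kind of zero: the separated molecules; a gap is called only where it is larger than 1.0 kcal/mol; one set of geometries, from the gas phase, serves both media; the barriers are given in electronic energy, all of them at B3LYP-D3(BJ)/def2-SVP.

The dimethoxyboryl member's barrier stands at 8.3 kcal/mol and the ethoxy member's at 11.5 kcal/mol in the gas phase, a gap of 3.2 kcal/mol with the dimethoxyboryl member as the lower.

For the dimethoxyboryl member the barrier in a conductor-like polarizable continuum model of acetonitrile is 10.8 kcal/mol, for the ethoxy member it is 14.6 kcal/mol: the two lie 3.8 kcal/mol apart, and the dimethoxyboryl member has the lower barrier.

Going from the gas phase to the conductor-like model of acetonitrile, the barrier of the dimethoxyboryl member moves by +2.5 kcal/mol, that of the ethoxy member by +3.1 kcal/mol; taken as the ethoxy member's barrier less the dimethoxyboryl member's, the gap is +3.2 kcal/mol in the gas phase and +3.8 kcal/mol in the conductor-like model of acetonitrile, a move of 0.6 kcal/mol.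

Among 342 counted pairs that 234 reactions of the class form, a barrier's move has a median size of 2.0 kcal/mol, a gap's move one of 0.3 kcal/mol, and eight of ten gaps move by no more than 0.9 kcal/mol; where the gap is called in the gas phase, in 180 pairs, the order holds in the conductor-like model of acetonitrile in 152, turns in none and is too close to call in 28; this pair is among those counted.

Where a further pair of the class comes in, the estimate of the gap in the conductor-like model of acetonitrile is the gap in the gas phase, to within 0.9 kcal/mol in eight cases of ten; a single barrier is another matter: its median move, 2.0 kcal/mol, is at least twice the gap's, 0.3 kcal/mol; these numbers are on the change of medium alone, not on how true the continuum model is.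

This pair's gap moves by 0.6 kcal/mol, within the allowance of 0.9 kcal/mol; the dimethoxyboryl member has the lower barrier in the gas phase and in the conductor-like model of acetonitrile alike: the order holds.

How often such an estimate holds was counted on some computed cases of the class; for further cases it may hold less often.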